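`O=[C:9]=[CH:6]Br.C[Si](C)(C)OC[CH:8]=[O:5]>>C[Si](C)(C)OC[C@H:8]1[C@@H:6](Br)[C:9](=O)[O:5]1`

`O=[C:9]=[CH:6]F.C[Si](C)(C)OC[CH:8]=[O:5]>>C[Si](C)(C)OC[C@H:8]1[C@@H:6](F)[C:9](=O)[O:5]1`

One class holds both reactions shown: taken from left to right as drawn, either one is a [2+2] cycloaddition of a ketene with a carbonyl compound to a beta-lactone.

The bromo member and the fluoro member start from the same aldehyde, a chain with a trimethylsilyl ether at one end and the aldehyde carbon C8, double-bonded to O5, at the other. The partner on the left-hand side is a ketene in each case: C9 carries the ketene oxygen and is double-bonded to C6, and C6 carries one hydrogen and a halogen. On the right-hand side of each reaction those two molecules have become one, a four-membered ring made up of C8, C6, C9 and O5, with the silyl ether chain on C8 and a carbonyl oxygen on C9. Two bonds form: C6-C8 and C9-O5. The C6-C9 double bond drops to a single bond, and the C8-O5 double bond drops to a single bond as well. The one group that changes is the halogen: bromine in the bromo member, fluorine in the fluoro member. On the left-hand side it sits on C6, the ketene carbon, and on the right-hand side it sits on C6 again, now a ring carbon between C8 and C9. C6 is itself one of the atoms whose bonds change.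

Either member's reaction energy is a difference between the separate, relaxed molecules of the two sides: right-hand side less left-hand side; which member has the lower, that is the more negative, reaction energy is said only for differences above 1.0 kcal/mol; what is compared throughout is the reaction energy at B3LYP-D3(BJ)/def2-SVP in the gas phase; the four numbers rest on the structures optimised at B3LYP-D3(BJ)/def2-SVP, on which the harmonic frequencies are computed at the same level; each free energy is that of ideal gases at 1 atm and 298.15 K; both reactions join two molecules into one; the entropy lost with the free motion of two molecules enters only the free energy, with a plus sign.

The reaction energies in electronic energy are -38.2 kcal/mol (the bromo member) and -47.7 kcal/mol (the fluoro member); the difference comes to 9.5 kcal/mol, and the lower value belongs to the fluoro member.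

For the reaction energy in free energy the calculation returns -20.6 kcal/mol for the bromo member and -28.3 kcal/mol for the fluoro member: a difference of 7.7 kcal/mol, and the fluoro member lies lower.

Subtracting the bromo member's reaction energy from the fluoro member's gives the energy of a formal exchange: the fluoro member's reaction forwards, the bromo member's backwards.

Between electronic energy and free energy the shifts in reaction energy are +17.6 kcal/mol for the bromo member, +19.4 kcal/mol for the fluoro member; with its sign, the difference is -9.5 kcal/mol before and -7.7 kcal/mol after the change, 1.8 kcal/mol apart.

From 357 reactions of this class 461 pairs were formed and counted: the median sizes are 18.1 kcal/mol for the shift of a reaction energy and 0.3 kcal/mol for the change of a difference; in eight pairs out of ten the change stays at 0.7 kcal/mol or less; a lower member can be named in electronic energy in 393 pairs: in free energy the same member is lower in 378, the other in none, and the call is too close in 15; this pair was itself counted.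

If the pair is a new one of this class, the difference in electronic energy serves as the estimate in free energy, to within 0.7 kcal/mol eight times out of ten; the lower member stays the lower in 378 of 393 pairs that can be ranked; the 0.3 kcal/mol of a difference compares with 18.1 kcal/mol for a reaction energy on its own: at least double; the 0.7 kcal/mol reflects how the differences scatter, not how accurate the harmonic treatment is.

In this pair the difference changes by 1.8 kcal/mol, outside the rule's 0.7 kcal/mol; and the fluoro member keeps the lower reaction energy from electronic energy to free energy.

How often such an estimate holds was counted on some computed cases of the class; for further cases it may hold less often.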